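In `C[C:5](C)=[O+:2][O-:9].Brc1ccc(C[OH:6])cc1>>C[C:5](C)([O:2][OH:9])[O:6]Cc1ccc(Br)cc1`, which bonds have to be made and broken, and what does the step come to?

The step drawn here, read from left to right, is an addition of the O-H bond of a single water or alcohol molecule across a carbonyl oxide, computed in the gas phase.

Two bonds are new on the product side, C5-O6 and O9-H6, and one bond is gone, O6-H6. C5-O2 drops to a single bond. On the left stand two separate molecules. One is the carbonyl oxide, a chain of three heavy atoms in which C5 is double-bonded to O2 and O2 is singly bonded to the terminal O9. As drawn, O2 carries a formal positive charge and O9 a formal negative charge, and C5 bears two methyl groups. The other is para-bromobenzyl alcohol, in which O6 holds H6 and a methylene group that joins it to a benzene ring with a bromine atom para to that methylene. On the right stands one molecule. The former H6 is bonded to the terminal oxygen O9, which ends a hydroperoxide group attached to C5 through O2. O6 links C5 to the methylene group of the bromobenzyl unit. C5 is a saturated carbon with four single bonds: two to its methyl groups, one to O2 and one to O6. The formal charges of O2 and O9 are gone on the right, where every atom is neutral as drawn.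

The class is one in which two molecules become one; for both reaction energies the reactant side's energy is taken off the product side's: a difference between the separate, relaxed molecules of the two sides; energies, geometries and harmonic frequencies alike come from B3LYP-D3(BJ)/def2-SVP, gas phase; 298.15 K, every species an ideal gas at 1 atm. The correction of this step is +15.6 kcal/mol: its reaction energy is -44.1 kcal/mol in electronic energy and -28.5 kcal/mol in free energy. Two molecules end as one, so free motion has turned into vibration: the entropy term alone comes to +13.2 kcal/mol; the remaining +2.4 kcal/mol of the correction comes from zero-point energy and thermal enthalpy. Across all classes, over 22,021 computed steps in which two molecules become one (none larger than 28 non-hydrogen atoms), around a median of +18.1 kcal/mol, four in five of the corrections lie from +16.1 kcal/mol to +19.7 kcal/mol; for a similar step of a class not counted here: add 18.1 kcal/mol to its electronic reaction energy; margin 2.0 kcal/mol. That count is mostly of cycloadditions, though, and a whole class of any kind can lie outside its margin, often at about 15 kcal/mol. Set apart as this class, 95 counted steps show a median correction of +15.4 kcal/mol, with +13.6 kcal/mol to +16.6 kcal/mol for four in five; the step told here stands inside that range. The finer rule puts the reaction energy in free energy of a further step of the class at its electronic reaction energy plus 15.4 kcal/mol, margin 1.8 kcal/mol (how far that range reaches from its median); neither margin says how accurate a reaction energy is at this level: each measures the spread of the correction. Worked on this step, the rule by the count of molecules gives -26.0 kcal/mol; computed: -28.5 kcal/mol; 2.5 kcal/mol apart, outside the count's margin of 2.0 kcal/mol. By the class's rule the estimate is -44.1 kcal/mol plus 15.4 kcal/mol, or -28.7 kcal/mol: a gap of 0.2 kcal/mol to the computed -28.5 kcal/mol, inside that rule's margin of 1.8 kcal/mol; the nearer estimate is the class's.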